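Look at the ethyl member as drawn: `CC/[CH:7]=[N+:3](\C)[CH2-:2].CO/[CH:6]=[CH:9]/C>>CC[C@H:7]1[N:3](C)[CH2:2][C@H:9](C)[C@H:6]1OC`. The dipole has an ethyl group on C7 and a methyl group on N3, with a plain methylene at C2. The alkene has a methoxy group on C6 and a methyl group on C9. The acetyl member, `CC(=O)/[CH:7]=[N+:3](\C)[CH2-:2].CO/[CH:6]=[CH:9]/C>>CO[C@@H:6]1[C@H:7](C(C)=O)[N:3](C)[CH2:2][C@H:9]1C`, keeps all of that and puts an acetyl group on C7 in place of the ethyl group. Two bonds form, C7-C6 and C2-C9, and a ring of five atoms closes. The one change sits directly on a carbon that takes on a new bond.

That leaves three questions for a chemist. What does the swap do to the barrier? How far has each new bond come at the transition state? What charge sits on each of the four carbons that react?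

For the energies, what follows is electronic energy at ωB97M-V/def2-TZVP on geometries from B3LYP-D3(BJ)/def2-SVP in the gas phase, with each barrier counted from the separated molecules, wherever nothing else is named. The calculation then says that from the acetyl member to the ethyl member the barrier in electronic energy above the separated molecules at ωB97M-V/def2-TZVP//B3LYP-D3(BJ)/def2-SVP in the gas phase goes down by 7.0 kcal/mol, from 7.3 kcal/mol to 0.3 kcal/mol.

Now the two transition states. For what they show, charges are IAO charges and bond orders are Wiberg bond orders in the IAO basis, at B3LYP-D3(BJ)/def2-SVP. On the timing along the path, the transition state is early in both members. Start with C7-C6, the new bond on the carbon that carries the swapped group: C7-C6 at the transition state of the ethyl member, 2.46 Å, is shorter than that bond at the transition state of the acetyl member, 2.57 Å. Then take C2-C9, across N3 from that carbon: C2-C9 at the transition state of the ethyl member, 2.51 Å, is longer than that bond at the transition state of the acetyl member, 2.16 Å.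

How do the two bonds stand inside each member? C7-C6 at the transition state of the acetyl member, 2.57 Å, is longer than C2-C9, 2.16 Å, and at the transition state of the acetyl member, C7-C6 is less advanced than C2-C9. C2-C9 at the transition state of the ethyl member, 2.51 Å, is longer than C7-C6, 2.46 Å, and C2-C9 and C7-C6 are about equally far along at the transition state of the ethyl member.

Where does each step end? In the calculation, the reaction energy in electronic energy between the separate, relaxed molecules of the two sides at ωB97M-V/def2-TZVP//B3LYP-D3(BJ)/def2-SVP in the gas phase for the acetyl member, -57.8 kcal/mol, is higher than that for the ethyl member, -74.4 kcal/mol.

Back at the transition states, the charges on the reacting carbons come next. On the carbon with the swapped group, the charge on C7 at the transition state of the acetyl member, -0.21 e, is more negative than that at the transition state of the ethyl member, -0.12 e. On the methylene carbon of the dipole, the charge on C2 at the transition state of the ethyl member, -0.32 e, is more negative than that at the transition state of the acetyl member, -0.18 e. For the alkene carbon with the methyl group, the charge on C9 at the transition state of the acetyl member, -0.19 e, and that at the transition state of the ethyl member, -0.19 e, are about the same. That leaves the alkene carbon with the methoxy group: the charge on C6 at the transition state of the ethyl member, 0.01 e, is more negative than that at the transition state of the acetyl member, 0.06 e.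

Does the charge on C6 go along with the barrier in this pair?

In this pair the lower barrier in electronic energy above the separated molecules at ωB97M-V/def2-TZVP//B3LYP-D3(BJ)/def2-SVP in the gas phase goes with the less positive charge on C6 at the transition state.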